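A: The forecaster could see the structures and nothing of the calculation: no energy and no length. The step as drawn is `C[C@](O)(C[S@@+]([O-])c1ccccc1OC(F)(F)F)C(=O)Nc1cc[c:6]([N+](=O)[O-])[cH:3][c:2]1C(F)(F)F.[CH3:7]>>C[C@](O)(C[S@@+]([O-])c1ccccc1OC(F)(F)F)C(=O)NC1=[C:2](C(F)(F)F)[C@@H:3]([CH3:7])[C:6]([N+](=O)[O-])C=C1`.

B: What kind of step is that?

A: What happens here is an attack of a small carbon radical at a ring carbon of a six-membered aromatic ring.

B: Which atoms are involved?

A: C7 is the methyl carbon. C3 is a ring carbon bearing hydrogen, and it stands between C2, which bears the trifluoromethyl group, and C6, which bears the nitro group. C3-C7 forms. In the drawn product, C3-C2 drops to a single bond and C6-C3 drops to a single bond, and the radical centre is drawn on C6.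

B: What did the forecaster make of that?

A: The forecaster reasoned that the new carbon-carbon bond would largely offset the loss of the aromatic ring. It expected a moderately exothermic step and an early transition state with a long forming bond.

B: And the height of the barrier?

A: The forecaster thought of methyl addition to plain benzene as the reference. It reasoned that the nitro and trifluoromethyl groups would make the ring electron poor, so the mildly nucleophilic methyl radical should gain from polar donation into the ring. Spin on C6 should spread into the nitro group, and the forecaster thought the amide nitrogen should help spin at the carbon para to C3, probably mistakenly, since that nitrogen sits meta to C3, on a carbon that carries little spin. On the forecaster's reasoning, both effects should lower the barrier relative to benzene.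

B: Was anything expected to work against that?

A: The forecaster expected a small penalty from the two groups flanking C3. The remote sulfinyl and hydroxy side chain should have little influence.

B: How are the energies counted?

A: In what follows, energies are gas-phase electronic energy, counted from the separated molecules. The source of both energies and geometries is a neural network potential named OrbMol v2.

B: So how high is the barrier?

A: The calculation arrives at a barrier that comes to 5.3 kcal/mol. The blind forecast of 6.5 kcal/mol for the barrier was 1.2 kcal/mol too high. A single initial conformer lies behind the barrier.

B: And the step as a whole?

A: Across the two sides stands a reaction energy that comes to -19.1 kcal/mol between the isolated, relaxed molecules of both sides.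

B: What about the two ring bonds at C3?

A: The reactant geometry has a C6-C3 separation of 1.38 Å at the path's reactant end and C3-C2 measuring 1.38 Å at the start of the path. Next come C6-C3 measuring 1.40 Å at the saddle point and C3-C2 measuring 1.41 Å at the saddle point. Then come C6-C3 measuring 1.49 Å at the path's product end and C3-C2 measuring 1.50 Å at the path's end.

B: And the bond between C3 and C7?

A: The optimised structures show C3-C7 measuring 1.55 Å at the path's product end. Beside it stands C3-C7 measuring 2.21 Å in the transition state. The guess of 2.31 Å for C3-C7 was 0.10 Å too long. The potential mimics ωB97M-V with def2-TZVPD. To match DFT on similar steps, the energy of the separated reactants was raised by four tenths of a kcal/mol.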